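Which bonds have to be made and broken in `C[Se@@:4](=[O:2])[C@H:3]1CCC[CH2:5]1>>C[Se:4][OH:2].C1C[CH:3]=[CH:5]C1`?

The bond to make is H5-O2, and the bonds to break are H5-C5 and C3-Se4. As drawn, from left to right, this step is a selenoxide syn elimination. Start on the left, with the one molecule there: a five-membered carbon ring carrying a selenium atom on one of its carbons. That selenium, Se4, bears a methyl group and the oxygen O2, drawn with a double link. C3 is the ring carbon joined to Se4, and it carries one hydrogen. C5, its ring neighbour, carries H5 and one further hydrogen. On the right stand two molecules. One is cyclopentene, `[CH:5]1=[CH:3]CCC1`. In it C5-C3 rises to a double bond. The other is `C[Se:4][OH:2]`, where Se4 bears the methyl group and O2 by a single link, and O2 carries the former H5.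

A reaction energy is the difference between the separate, relaxed molecules of the two sides; the energies are electronic, in the gas phase; only the level of the energy changes: the geometries are those of B3LYP-D3(BJ)/def2-SVP. From M06-2X/def2-TZVP to ωB97M-V/def2-TZVP this step's reaction energy goes from 1.3 kcal/mol to 2.3 kcal/mol, a shift of +1.0 kcal/mol. In this class, with 99 steps counted, the shift has its median at +1.0 kcal/mol; +0.6 kcal/mol to +1.4 kcal/mol holds eight of ten; among those counted, this step lies inside that span. For a further step in this class, the class's rule gives its reaction energy at ωB97M-V/def2-TZVP as the one at M06-2X/def2-TZVP plus 1.0 kcal/mol, with a margin of 0.4 kcal/mol (how far the span above reaches from its median); the margin is on the shift between the two levels alone, not on how accurate either level is. On this step 1.3 kcal/mol plus 1.0 kcal/mol gives 2.3 kcal/mol, which is the value computed at ωB97M-V/def2-TZVP to the tenth.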